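In the diene `[CH2:5]=[CH:2]/[CH:1]=[CH:6]/C`, a methyl group sits on C6 at one end of the conjugated chain, and the other end, C5, is a bare methylene. In the imine `C/[N:4]=[CH:8]/C1CC1`, a methyl group sits on N4 and a cyclopropyl group sits on C8. The reaction as drawn is `C/[CH:6]=[CH:1]/[CH:2]=[CH2:5].C/[N:4]=[CH:8]/C1CC1>>C[C@H:6]1[CH:1]=[CH:2][CH2:5][N:4](C)[C@@H:8]1C1CC1`. The step drawn here, read from left to right, is a hetero-Diels-Alder reaction of a diene with a heterodienophile. Two bonds form, C6-C8 and C5-N4, and a six-membered ring closes in the product. C1-C2 rises to a double bond, and each of C6-C1, C2-C5 and C8-N4 drops to a single bond.

From the structures one would expect the groups on N4 and C8 to push electron density toward the imine and raise its accepting orbital. The forecaster judged the methyl group of the diene to be a weak donor. The forecaster concluded that the frontier orbital match would be poor and that the barrier would be raised by it. A further cost was expected at the new C6-C8 bond, which would join two substituted carbons. The forecaster assumed another cost for reaching the cisoid conformation of the diene. The forecaster reasoned that trading two pi bonds for two sigma bonds would release energy. The forecaster thought the valuable carbon-nitrogen pi bond would give some of that back, and it expected the two adjacent stereocentres to cost something too. It reasoned that the step would still end clearly below its start.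

Energies are given in electronic energy at ωB97M-V/def2-TZVP//B3LYP-D3(BJ)/def2-SVP in the gas phase and a barrier is counted from the separated molecules, unless something else is named. The climb to the saddle point comes out as a barrier that comes to 25.2 kcal/mol above the separated molecules, in electronic energy at ωB97M-V/def2-TZVP//B3LYP-D3(BJ)/def2-SVP in the gas phase. The blind forecast of 28.0 kcal/mol for the barrier in electronic energy above the separated molecules at ωB97M-V/def2-TZVP//B3LYP-D3(BJ)/def2-SVP in the gas phase came out 2.8 kcal/mol too high.

The reactant end of the path is a starting point of its own, the complex of the two partners, and from it the calculation gives a barrier that comes to 26.9 kcal/mol above the complex of the two partners, in electronic energy at ωB97M-V/def2-TZVP//B3LYP-D3(BJ)/def2-SVP in the gas phase. Counted from the complex of the two partners the barrier in electronic energy at B3LYP-D3(BJ)/def2-SVP in the gas phase is 2.8 kcal/mol higher than counted from the separated molecules. The depth of the complex is no sharp number here: in a double-zeta basis close partners borrow each other's basis functions, and that lowers both the complex and the transition state by a few kcal/mol against the separated molecules.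

The next variable is the method. With the saddle point and the minima on both sides kept as optimised at B3LYP-D3(BJ)/def2-SVP, the barrier in electronic energy above the separated molecules in the gas phase comes to 19.7 kcal/mol at B3LYP-D3(BJ)/def2-SVP, 17.4 kcal/mol at PBE0-D3(BJ)/def2-SVP, 20.4 kcal/mol at PBE0-D3(BJ)/def2-TZVP and 25.2 kcal/mol at ωB97M-V/def2-TZVP. In electronic energy in the gas phase, the change from B3LYP-D3(BJ)/def2-SVP to PBE0-D3(BJ)/def2-SVP//B3LYP-D3(BJ)/def2-SVP lowers the barrier, counted from the separated molecules, by 2.3 kcal/mol. In electronic energy in the gas phase, the change from B3LYP-D3(BJ)/def2-SVP to PBE0-D3(BJ)/def2-TZVP//B3LYP-D3(BJ)/def2-SVP moves the barrier, counted from the separated molecules, by 0.7 kcal/mol: the two values count as about the same.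

A surrounding continuum is the last change to the count. The barrier, counted from the separated molecules, rises by 1.3 kcal/mol on the way from the gas phase into the SMD (solvation model based on density) continuum model of toluene, at B3LYP-D3(BJ)/def2-SVP, in electronic energy. The barrier, counted from the separated molecules, rises by 1.7 kcal/mol on the way from the gas phase into the SMD (solvation model based on density) continuum model of acetonitrile, at B3LYP-D3(BJ)/def2-SVP, in electronic energy. The barrier, counted from the separated molecules, rises by 1.8 kcal/mol on the way from the gas phase into a conductor-like polarizable continuum model of acetonitrile, at B3LYP-D3(BJ)/def2-SVP, in electronic energy.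

The path then reaches the product. The step has a reaction energy of -23.3 kcal/mol between the minima at the two ends of the path, in electronic energy at ωB97M-V/def2-TZVP//B3LYP-D3(BJ)/def2-SVP in the gas phase. The geometry's own method yields a reaction energy of -20.5 kcal/mol between the minima at the two ends of the path, in electronic energy at B3LYP-D3(BJ)/def2-SVP in the gas phase. The free partners and the free product differ by a reaction energy of -30.7 kcal/mol between the separate, relaxed molecules of the two sides, in electronic energy at ωB97M-V/def2-TZVP//B3LYP-D3(BJ)/def2-SVP in the gas phase. The blind forecast of -30.0 kcal/mol for the reaction energy in electronic energy between the separate, relaxed molecules of the two sides at ωB97M-V/def2-TZVP//B3LYP-D3(BJ)/def2-SVP in the gas phase came out 0.7 kcal/mol too high, which counts as a hit.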